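The alkene `COC(=O)[C:5](NC(C)=O)=[CH2:9]` carries two groups on one carbon: C5 bears the ester group and the acetamido group, while C9 is a bare methylene end. Its partner `[N-:6]=[N+:7]=[O:3]` is an open chain of three atoms, with the formal positive charge on the central N7 and the formal negative charge on the terminal N6. O3 stands at the other terminus of the chain, and neither terminus carries a substituent. Each terminus can close onto either alkene carbon, which allows two orientations.

One orientation, drawn as `[N-:6]=[N+:7]=[O:3].COC(=O)[C:5](NC(C)=O)=[CH2:9]>>COC(=O)[C@:5]1(NC(C)=O)[O:3][N:7]=[N:6][CH2:9]1`, is the substituted carbon at oxygen path: O3-C5 and N6-C9 form, and the ring `COC(=O)[C@@:5]1(NC(C)=O)[CH2:9][N:6]=[N:7][O:3]1` results. The other is the substituted carbon at nitrogen path: O3-C9 and N6-C5 form, and the ring `COC(=O)[C@@:5]1(NC(C)=O)[CH2:9][O:3][N:7]=[N:6]1` results. Both products are rings of five atoms, and in both C5-C9 drops to a single bond and O3-N7 drops to a single bond. C5 keeps the ester group and the acetamido group in either ring, and C9 remains a methylene. The two products differ in the neighbours: one ring joins O3 to C5 and N6 to C9, the other joins N6 to C5 and O3 to C9.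

The forecaster reasoned that N6 would be the nucleophilic end of the chain and O3 its electrophilic end, which is probably mistaken, as in nitrous oxide the oxygen is usually the nucleophilic end and the terminal nitrogen the electrophilic one. It reasoned that the ester group should make C9 the electrophilic carbon of the alkene. The forecaster pictured N6 reaching C9 ahead of O3 reaching C5, with negative character gathering at C5. It thought that the substituted carbon should accept the small oxygen end more readily than the nitrogen end. The forecaster argued that the rival pairing would set the oxygen, which it took to be electrophilic, against an electron-poor methylene. The forecaster expected that the path with oxygen on the substituted carbon would have the lower barrier. The forecaster judged that the margin would be moderate.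

Barriers are counted from the separated molecules; unless something else is named they are given in electronic energy, in the gas phase, at ωB97M-V/def2-TZVP//B3LYP-D3(BJ)/def2-SVP. On the ordering of the two paths, the blind forecast that the substituted carbon at oxygen path would have the lower barrier holds: the barrier in electronic energy above the separated molecules at ωB97M-V/def2-TZVP//B3LYP-D3(BJ)/def2-SVP in the gas phase on the substituted carbon at nitrogen path, 30.8 kcal/mol, is higher than that on the substituted carbon at oxygen path, 28.3 kcal/mol. The blind forecast of 2.5 kcal/mol for the gap by which the substituted carbon at oxygen path would lie below the other, both barriers taken in electronic energy above the separated molecules at ωB97M-V/def2-TZVP//B3LYP-D3(BJ)/def2-SVP in the gas phase, came out exactly right, which counts as a hit.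

The geometries at the two saddle points come next. Each path passes through a transition state in which the reacting atoms form a ring of five atoms, with the ester carbonyl group s-trans to the reacting C5-C9 double bond in both cases. Bond orders are Wiberg bond orders in the IAO basis, at B3LYP-D3(BJ)/def2-SVP. Tracing the two new bonds, the optimised structure has 2.30 Å for O3-C5 and 1.86 Å for N6-C9 at the transition state of the substituted carbon at oxygen path. How far has each new bond come at this point? In the calculation, O3-C5 has covered 22% of the way to its product bond order, and N6-C9 has covered 53% of the way to its product bond order. At the transition state of the substituted carbon at oxygen path, N6-C9 is further along than O3-C5, and the transition state of the substituted carbon at oxygen path is early.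

The rival saddle point has the other pair of new bonds, with 1.91 Å for O3-C9 and 2.13 Å for N6-C5 at the transition state of the substituted carbon at nitrogen path. On the same measure of progress, O3-C9 has covered 48% of the way to its product bond order, and N6-C5 has covered 39% of the way to its product bond order. The transition state of the substituted carbon at nitrogen path is central.

With both saddle points described, the two paths can be set beside each other: the substituted carbon at oxygen path is favoured over the substituted carbon at nitrogen path, of the paths computed, and the barrier in electronic energy above the separated molecules at ωB97M-V/def2-TZVP//B3LYP-D3(BJ)/def2-SVP in the gas phase of the substituted carbon at nitrogen path lies 2.5 kcal/mol above that of the substituted carbon at oxygen path.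

What remains are the closed rings and the method of the geometry optimisation. With the rings closed, the reaction energy in electronic energy between the separate, relaxed molecules of the two sides at ωB97M-V/def2-TZVP//B3LYP-D3(BJ)/def2-SVP in the gas phase on the substituted carbon at nitrogen path, -5.0 kcal/mol, is higher than that on the substituted carbon at oxygen path, -8.6 kcal/mol. The geometry optimisation supplies a second pair of barriers, and in it the barrier in electronic energy above the separated molecules at B3LYP-D3(BJ)/def2-SVP in the gas phase on the substituted carbon at nitrogen path, 26.3 kcal/mol, is higher than that on the substituted carbon at oxygen path, 21.2 kcal/mol.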